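Two molecules stand at the start of both paths: `C1CO[B:9]([CH2:2][CH:7]=[CH2:4])O1`, an allyl group on the boron of a five-membered ring, and the aldehyde `CCC[CH:8]=[O:1]`. Both paths run the same reaction, `C1CO[B:9]([CH2:2][CH:7]=[CH2:4])O1.CCC[CH:8]=[O:1]>>CCC[C@@H:8]([CH2:4][CH:7]=[CH2:2])[O:1][B:9]1OCCO1`, and arrive at the same product, `C=CC[C@H](CCC)OB1OCCO1`. What differs is the name each path goes by: chair on one side, boat on the other.

Read from the drawings, C4-C8 forms, B9-O1 forms and C2-B9 breaks. The allyl group enters bound through C2 and leaves bound through C4, so C7-C2 rises to a double bond and C4-C7 drops to a single bond. In the product the aldehyde carbon C8 carries the propyl chain, O1 and C4, O1-C8 drops to a single bond, and B9 keeps its five-membered ring. At the transition state the reacting atoms form a ring of six atoms, B9, O1, C8, C4, C7 and C2, and the words chair and boat name the shape of that ring.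

One note on terms: by bond order is meant the Wiberg bond order in the IAO basis, by charge the IAO charge, at B3LYP-D3(BJ)/def2-SVP. Three questions are open. How far has each changing bond come at each transition state? How high does each path stand above the separated molecules? What, at the two transition states, differs between them?

Take the chair. The optimised structure has C4-C8 at 2.30 Å and B9-O1 at 1.56 Å and C2-B9 at 1.71 Å at the chair transition state. Of those bonds, which has come further? At the chair transition state, B9-O1 is further along than C4-C8, and at the chair transition state, C2-B9 is less advanced than B9-O1. As for the place of this transition state on the path, the chair transition state is early.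

Now the boat, built from the same six atoms. Here the calculation finds C4-C8 at 2.25 Å and B9-O1 at 1.53 Å and C2-B9 at 1.77 Å at the boat transition state. The same question goes to these bonds. B9-O1 is further along than C4-C8 at the boat transition state, and at the boat transition state, B9-O1 is further along than C2-B9. On position along the path, the boat transition state is central.

Heights come next. Both paths start from the same two molecules and share one zero. Barriers are counted from the separated molecules; unless something else is named they are given in electronic energy, in the gas phase, at ωB97M-V/def2-TZVP//B3LYP-D3(BJ)/def2-SVP. Start with the overall change: the reaction energy in electronic energy between the separate, relaxed molecules of the two sides at ωB97M-V/def2-TZVP//B3LYP-D3(BJ)/def2-SVP in the gas phase on the boat path, -41.7 kcal/mol, and that on the chair path, -41.7 kcal/mol, are about the same. Between those ends stand the two transition states, and the calculation has it that going from the boat path to the chair path lowers the barrier in electronic energy above the separated molecules at ωB97M-V/def2-TZVP//B3LYP-D3(BJ)/def2-SVP in the gas phase by 7.2 kcal/mol, from 13.5 kcal/mol to 6.3 kcal/mol. On the fork itself, the chair path is favoured over the boat path, of the paths computed. The geometry calculations carry a second pair of barriers: the barrier in electronic energy above the separated molecules at B3LYP-D3(BJ)/def2-SVP in the gas phase on the chair path, 0.3 kcal/mol, is lower than that on the boat path, 6.8 kcal/mol.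

Do the charges on the reacting atoms set the two transition states apart? The two paths are about the same in the charge on C4, the charge on C2, the charge on B9, the charge on O1 and the charge on C8, all at the transition state. Now the lengths at the two saddle points, bond by bond. The new carbon-carbon bond comes up: C4-C8 at the chair transition state, 2.30 Å, is longer than that bond at the boat transition state, 2.25 Å. The bond from boron to the allyl group is the other one to compare: C2-B9 at the chair transition state, 1.71 Å, is shorter than that bond at the boat transition state, 1.77 Å. Does the barrier go along with the C2-B9 distance here?

In this pair the lower barrier in electronic energy above the separated molecules at ωB97M-V/def2-TZVP//B3LYP-D3(BJ)/def2-SVP in the gas phase goes with the shorter C2-B9 distance at the transition state.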